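The question is what barrier the step `[H]/[N:8]=[C:2](/NN)[CH:3](N)[CH:1](C)[NH2:6]>>NN/[C:2]([NH2:8])=[CH:3]/N.[H]/[N:6]=[CH:1]/C` has at each of three levels of theory, and what shift each level brings against the level at which the geometries were found.

C2 carries the hydrazinyl group and the imine nitrogen N8, which bears one hydrogen. C3, its neighbour, carries an amino group and a hydrogen. C1, the next carbon along the chain, carries a methyl group, a hydrogen and the amino nitrogen N6, and H6 is one of the two hydrogens on N6.

Setting the two sides against each other gives the bond changes. H6 passes from nitrogen to nitrogen: N6-H6 breaks and N8-H6 forms. C3-C1 breaks as well, and the chain comes apart into two molecules. C1-N6 rises to a double bond, C3-C2 rises to a double bond, and C2-N8 drops to a single bond. N6 ends with one hydrogen and N8 with two. The methyl group, the hydrazinyl group and the amino group on C3 keep their bonds to the chain. At the saddle point the reacting atoms H6, N6, C1, C3, C2 and N8 form a ring of six atoms.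

The saddle point and the minima on both sides were optimised at B3LYP-D3(BJ)/def2-SVP. The other two levels are single points on those geometries. What is open can be put as three questions. How high is the barrier at each level? What reaction energy goes with it? How large is the shift at each level?

The level is B3LYP-D3(BJ)/def2-SVP in the gas phase and the energies are given in electronic energy, unless something else is named; a barrier is counted from the minimum at the reactant end of the path. For the step as drawn, the calculation gives a barrier of 44.9 kcal/mol in electronic energy above the minimum at the reactant end of the path at B3LYP-D3(BJ)/def2-SVP in the gas phase. Beside that barrier stands a 22.7 kcal/mol reaction energy in electronic energy between the minima at the two ends of the path at B3LYP-D3(BJ)/def2-SVP in the gas phase.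

The structures already in hand serve for the next single point. The step now has a barrier of 51.5 kcal/mol in electronic energy above the minimum at the reactant end of the path at M06-2X/def2-TZVP//B3LYP-D3(BJ)/def2-SVP in the gas phase. With it goes a 25.3 kcal/mol reaction energy in electronic energy between the minima at the two ends of the path at M06-2X/def2-TZVP//B3LYP-D3(BJ)/def2-SVP in the gas phase. And the shift? Set against B3LYP-D3(BJ)/def2-SVP, M06-2X/def2-TZVP//B3LYP-D3(BJ)/def2-SVP raises the barrier, counted from the minimum at the reactant end of the path, by 6.6 kcal/mol, both in electronic energy in the gas phase.

The same structures serve once more. Here the computed step has a barrier of 53.0 kcal/mol in electronic energy above the minimum at the reactant end of the path at ωB97M-V/def2-TZVP//B3LYP-D3(BJ)/def2-SVP in the gas phase. Its partner is a 25.2 kcal/mol reaction energy in electronic energy between the minima at the two ends of the path at ωB97M-V/def2-TZVP//B3LYP-D3(BJ)/def2-SVP in the gas phase. What is the shift this time? Set against B3LYP-D3(BJ)/def2-SVP, ωB97M-V/def2-TZVP//B3LYP-D3(BJ)/def2-SVP raises the barrier, counted from the minimum at the reactant end of the path, by 8.1 kcal/mol, both in electronic energy in the gas phase.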